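`O=C1CC/[N+:5](=[CH:3]/c2ccc(Br)cc2)[N-:6]1.C[CH:9]=[O:2]`

What does swapping the group on C3 from 4-bromophenyl to cyclobutyl do to the barrier of this cycloaddition, with the rest of the reaction left alone? The 4-bromophenyl member as drawn: `O=C1CC/[N+:5](=[CH:3]/c2ccc(Br)cc2)[N-:6]1.C[CH:9]=[O:2]>>C[C@H:9]1[N:6]2C(=O)CC[N:5]2[C@@H:3](c2ccc(Br)cc2)[O:2]1`. The cyclobutyl member as drawn: `O=C1CC/[N+:5](=[CH:3]/C2CCC2)[N-:6]1.C[CH:9]=[O:2]>>C[C@H:9]1[N:6]2C(=O)CC[N:5]2[C@@H:3](C2CCC2)[O:2]1`. The carbonyl partner is `CC=O` in both.

Reading the drawings: the cyclobutyl group is a saturated ring of four carbons, and the 4-bromophenyl group is a benzene ring with bromine opposite the point of attachment. In the dipole, C3 is double-bonded to the positively charged N5, and N6 carries the negative charge. Two bonds form: C3-O2 and N6-C9. C3-N5 drops to a single bond, O2-C9 drops to a single bond, and a new ring closes through C3, O2, C9, N6 and N5.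

The varied group sits directly on C3, an atom that gains a bond. N6 lies at the other end of the dipole, with N5 in between. Open points for these notes: does the barrier move, and by how much? Does the bond at the changed carbon come along differently in the two members? Does the bond at N6? What happens to the charges on the reacting atoms? Where does each step end?

Barrier to begin with. The level is ωB97M-V/def2-TZVP//B3LYP-D3(BJ)/def2-SVP in the gas phase, the energies are given in electronic energy and a barrier is counted from the separated molecules, unless something else is named. For this pair, from the 4-bromophenyl member to the cyclobutyl member the barrier in electronic energy above the separated molecules at ωB97M-V/def2-TZVP//B3LYP-D3(BJ)/def2-SVP in the gas phase goes down by 2.8 kcal/mol, from 6.5 kcal/mol to 3.7 kcal/mol.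

Now the saddle point of each member, exo in both cases. Charges are IAO charges and bond orders are Wiberg bond orders in the IAO basis, at B3LYP-D3(BJ)/def2-SVP. On position along the path, the transition state is central in both members. Next, bond by bond: C3-O2, at the carbon carrying the change, then N6-C9, then the charges on the four atoms that gain a bond. The two members are about the same in the share of its change in bond order that C3-O2 has made, the share of its change in bond order that N6-C9 has made, the charge on C3, the charge on N6, the charge on O2 and the charge on C9, all at the transition state.

Now the end of the step, the closed ring with both new bonds in place. The reaction energy in electronic energy between the separate, relaxed molecules of the two sides at ωB97M-V/def2-TZVP//B3LYP-D3(BJ)/def2-SVP in the gas phase for the cyclobutyl member, -27.1 kcal/mol, is lower than that for the 4-bromophenyl member, -24.5 kcal/mol.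

One more pair of barriers to keep beside the opening result. The barrier in electronic energy above the separated molecules at B3LYP-D3(BJ)/def2-SVP in the gas phase for the cyclobutyl member, 2.1 kcal/mol, is lower than that for the 4-bromophenyl member, 7.1 kcal/mol.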